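What does the transition state of the step `COC(=O)[C:9]1=[C:1](C(OC)OC)[O:5][C:7](=[O:8])[C:10]1=[O:2]>>COC(=O)[C:9]([C:1](C(OC)OC)=[O:5])=[C:10]=[O:2].[C-:7]#[O+:8]` look like, and how much energy does it cost to reach it?

The forecaster thought that the five-membered ring would come apart at one carbon, C7. The step drawn here, read from left to right, is a loss of carbon monoxide from a furan-2,3-dione to an alpha-oxoketene. In the drawn structures C7 carries O8 and is bonded to the ring oxygen O5 and to the carbonyl carbon C10. O5-C7 and C7-C10 break, and C7 leaves with O8 as carbon monoxide. O5-C1 and C10-C9 each rise to a double bond and C7-O8 rises to a triple bond, while C9-C1 drops to a single bond.

The forecaster reasoned that the weaker bond would be C7-C10 between its two carbonyl groups, and that it would be largely broken at the transition state. The forecaster argued that O5-C7 would lag behind, with its partial ester character and with strength gained as C7 took on the character of carbon monoxide, though the latter reason is mistaken: that change strengthens C7-O8, not O5-C7. On the forecaster's argument, O5-C7 should then be stretched less than C7-C10. The forecaster assumed that the ester group on C9 and the acetal group on C1 would lower the barrier somewhat. The forecaster reasoned that two sigma bonds still had to break and that the product side would lie above the reactant, and it judged the barrier from those two points. The forecaster assumed that the energy would rise along the path and that a good deal of reorganisation would come before the transition state, and it concluded that the transition state would be central.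

Now to the energies: what follows is electronic energy with zero-point energy at ωB97M-V/def2-TZVP on geometries from B3LYP-D3(BJ)/def2-SVP in the gas phase wherever nothing else is named, with each barrier counted from the reactant at its lowest located minimum. Across the whole step the calculation has a 4.9 kcal/mol reaction energy in electronic energy with zero-point energy between the separate, relaxed molecules of the two sides at ωB97M-V/def2-TZVP//B3LYP-D3(BJ)/def2-SVP in the gas phase. For the climb it gives a barrier in electronic energy with zero-point energy above the reactant at its lowest located minimum at ωB97M-V/def2-TZVP//B3LYP-D3(BJ)/def2-SVP in the gas phase that comes to 22.5 kcal/mol. The blind forecast of 30.0 kcal/mol for the barrier in electronic energy with zero-point energy above the reactant at its lowest located minimum at ωB97M-V/def2-TZVP//B3LYP-D3(BJ)/def2-SVP in the gas phase was 7.5 kcal/mol too high.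

The ring of the reactant has O5-C7 at 1.40 Å at the reactant end of the path. The optimised saddle point has O5-C7 at 2.08 Å at the transition state. The forecast of 1.55 Å for O5-C7 was 0.53 Å too short.

The other ring bond starts from C7-C10 at 1.56 Å at the reactant end of the path, and the saddle point has C7-C10 at 2.08 Å at the transition state. The forecast of 2.05 Å for C7-C10 was 0.03 Å too short, which counts as a hit.

This saddle point carries a single imaginary frequency of 244i cm-1. The motion across it divides between the two ring bonds: O5-C7 makes up 35% of the stretching of the two breaking bonds in the imaginary mode, and C7-C10 makes up 65% of the stretching of the two breaking bonds in the imaginary mode.

For the electrons, the bond orders are of Wiberg's kind, in the IAO basis and the charges are IAO charges, at B3LYP-D3(BJ)/def2-SVP. The ring oxygen shows a charge of -0.29 e on O5 at the reactant end of the path, beside a charge of -0.38 e on O5 at the transition state. The departing carbon shows a charge of 0.47 e on C7 at the reactant end of the path, beside a charge of 0.28 e on C7 at the transition state. The calculation has a bond order of 1.65 for O5-C1 and a bond order of 1.37 for C10-C9. The bond order of C7-C10 at the transition state, 0.36, is larger than that of O5-C7, 0.23. Measured as progress, O5-C7 has covered 75% of the way to its product bond order at the transition state, and C7-C10 has covered 58% of the way to its product bond order. The forecast that O5-C7 would lag behind C7-C10 and be stretched less does not hold. For the pair, on average the two breaking bonds stand at 67% of their change in bond order. The blind forecast that the transition state would be central does not hold: this is a late transition state.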